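`CC[c:5]1o[cH:9][cH:7][cH:3]1.N#C/[CH:8]=[CH:6]/Cl`

Look at the two structures with me, the way the forecaster did, with nothing but the drawings at hand. The forecaster thought at once of a cycloaddition in which the furan ring would supply four carbons and the double bond of the other molecule the remaining two. It reasoned that the furan would be a reluctant partner, because the stabilisation of its ring would have to be given up on the way to the saddle point. It judged the pull of the cyano group to be moderate, so it expected a barrier above that of a strongly activated pair but not a prohibitive one.

What about the two new bonds? The forecaster expected them to be unequal. It argued that the ethyl group would leave the greatest occupied-orbital amplitude on the far alpha carbon C9, and that the cyano group would concentrate the accepting character on the chlorine-bearing carbon C6. The contact between C9 and C6 should therefore be the shorter of the two. The bond from the ethyl-bearing C5 to the cyano-bearing C8 was expected to stay long. And where on the path would the saddle point lie? The forecaster reasoned that a moderate barrier and partly formed bonds would put it centrally between the two sides.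

Now to the names that you will need: partner A is `CC[c:5]1[cH:3][cH:7][cH:9]o1`, which bears C3, C5, C7 and C9, and partner B is `N#C/[CH:8]=[CH:6]/Cl`, which bears C6 and C8. Read the drawings before any number. C5-C8 forms and C9-C6 forms, so a ring closes across the furan and its oxygen becomes a bridge. C3-C7 rises to a double bond. C5-C3 drops to a single bond, C7-C9 drops to a single bond, and C8-C6 drops to a single bond. At the transition state the reacting atoms form a ring of six atoms, and its shape is endo.

How long are the new bonds at the saddle point? Take the ethyl-bearing end to begin with: the optimised structure has C5-C8 at 2.34 Å at the transition state. The forecast of 2.50 Å for C5-C8 came out 0.16 Å too long. At the other end of the furan you find C9-C6 at 1.95 Å. For this second contact, the forecast of 2.12 Å for C9-C6 came out 0.17 Å too long. The vibrational analysis of this structure yields a single imaginary frequency of 524i cm-1. Which of the two stretches carries that motion? C9-C6 makes up 76% of the stretching of the two forming bonds in the imaginary mode.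

Lengths are one measure; how much bond is there is another. A word on terms: by bond order is meant the Wiberg bond order in the IAO basis, by charge the IAO charge, at B3LYP-D3(BJ)/def2-SVP. The calculation finds a bond order of 0.31 for C5-C8 at the transition state and a bond order of 0.53 for C9-C6. Within the old furan skeleton, the same analysis shows a bond order of 1.58 for C3-C7, next to a bond order of 1.26 for C5-C3. Has charge moved between the two molecules? Yes: partner A has given up 0.26 e of charge at the transition state. How far along is the whole event, then? On average the two forming bonds stand at 45% of their change in bond order at the transition state. As to the place of the saddle point on the path, the blind forecast that the transition state would be central holds: the saddle point is central.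

That leaves the height of the climb. Before any energy you need the convention: energies are given in electronic energy at ωB97M-V/def2-TZVP//B3LYP-D3(BJ)/def2-SVP in the gas phase, unless something else is named, and a barrier is counted from the separated molecules. You may ask what the climb is made of. The 20.7 kcal/mol of electronic energy to distort partner A, the 18.1 kcal/mol of electronic energy to distort partner B and the electronic interaction energy of -23.7 kcal/mol between them add up to the barrier of 15.1 kcal/mol in electronic energy above the separated molecules at B3LYP-D3(BJ)/def2-SVP in the gas phase. On the product side, the closed bicycle comes with a reaction energy of -16.5 kcal/mol in electronic energy between the separate, relaxed molecules of the two sides at ωB97M-V/def2-TZVP//B3LYP-D3(BJ)/def2-SVP in the gas phase. How high is the saddle point itself? In the calculation it comes out as an 18.0 kcal/mol barrier in electronic energy above the separated molecules at ωB97M-V/def2-TZVP//B3LYP-D3(BJ)/def2-SVP in the gas phase. And here, the blind forecast of 20.0 kcal/mol for the barrier in electronic energy above the separated molecules at ωB97M-V/def2-TZVP//B3LYP-D3(BJ)/def2-SVP in the gas phase came out 2.0 kcal/mol too high, which counts as a hit.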